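The groups on the reacting atoms can be read off the reaction as drawn, `c1ccc([C:10]([CH:8]=[C:4]=[O:9])=[O:6])cc1.CS[C:7]#[CH:1]>>CS[c:7]1[c:4](=[O:9])[cH:8][c:10](-c2ccccc2)[o:6][cH:1]1`. The step drawn here, read from left to right, is a [4+2] cycloaddition of an alpha-oxoketene with an alkyne to a 4H-pyran-4-one.

The ketene partner, `[O:9]=[C:4]=[CH:8][C:10](=[O:6])c1ccccc1`, offers a four-atom unit that runs O6, C10, C8, C4. C10 carries a phenyl group and is doubly bonded to O6, and these two atoms are the carbonyl of a benzoyl group. C8 bears one hydrogen and stands between C10 and C4. C4 is the central carbon of the ketene: it is doubly bonded to both C8 and O9 and carries no further group. O6 is attached to C10 alone. The alkyne, `[CH:1]#[C:7]SC`, has two carbons joined by a triple bond. C7 carries a methylthio group through its sulfur atom, and C1 is the terminal carbon, bearing one hydrogen.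

Two bonds form, and each joins one partner to the other. O6 forms a new bond to C1, and C4 forms a new bond to C7. The oxygen end of the four-atom unit thus meets the hydrogen-bearing carbon of the alkyne, and the ketene carbon meets the sulfur-bearing one. The atoms O6, C10, C8, C4, C7 and C1 make up the six-membered ring of the product, `CS[c:7]1[cH:1][o:6][c:10](-c2ccccc2)[cH:8][c:4]1=[O:9]`, with O6 as its ring oxygen.

Within that ring the drawn bonds are rearranged. C10-C8, drawn single in the ketene, rises to a double bond. O6-C10 drops to a single bond, and C8-C4 drops to a single bond as well. C1-C7 drops from a triple to a double bond in the ring as written with localised bonds. The bond between O9 and C4 is drawn double on both sides of the arrow.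

In the product, the phenyl group stands on C10 next to the ring oxygen, and the hydrogen of C8 lies between C10 and the carbonyl carbon C4. The methylthio group stands on C7 next to C4, and the hydrogen of C1 sits beside O6. Every atom of both partners ends up in this one ring compound.

A bond's progress is the share made of its change in Wiberg bond order from end to end of the path; the energies, electronic, in the gas phase, at B3LYP-D3(BJ)/def2-SVP, count from the complex of the two partners. 20.4 kcal/mol is the barrier, -58.1 kcal/mol the reaction energy. The saddle point has O6-C1 at 2.08 Å (bond order 0.25) and C4-C7 at 2.17 Å (bond order 0.28). 25%: so far, on the mean, the two forming bonds have come at the saddle point; over 102 steps of the class, computed alike, the median is 24%, and the middle eight tenths run from 15% to 27%: this step lies inside that span. Halved at the median of their reaction energies, -58.8 kcal/mol, these steps show a median of 21% at the saddle points of the more downhill half and of 26% in the other half: in this class the bonds have come less far at the saddle points of the more downhill steps; this step is of the less downhill half. Beside two other classes computed alike, from the most downhill on, each with its median reaction energy and the median of how far the bonds have come at its saddle points: this step's class, 102 steps: -58.8 kcal/mol, 24%; a 4 pi electrocyclic ring closure of a pentadienyl cation, 55 steps: -19.9 kcal/mol, 29%; a retro-hetero-Diels-Alder loss of sulfur dioxide from a sultine to a diene, 63 steps: +7.4 kcal/mol, 56%. Of every 100 steps of this step's class 0 have the bond in O6-C1's place further along at the saddle point, 81 the one in C4-C7's place, and in 19 the two are level or no call can be made; for this step no call can be made. A next step of this step's class has 9 points to allow for around the class's median: eight of ten or more of its steps keep within that; less far the more downhill that next step is.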